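`CC[N+:1](=[CH2:8])[C-:4](C#N)[C:7](C(C)(C)C)=[O:3]>>CC[N:1]1[CH2:8][O:3][C:7](C(C)(C)C)=[C:4]1C#N`

`CC[N+:1](=[CH2:8])[C-:4](C#N)[C:7](C1CCCC1)=[O:3]>>CC[N:1]1[CH2:8][O:3][C:7](C2CCCC2)=[C:4]1C#N`

Each of the two reactions drawn here, read from left to right, is a ring closure of an acyl azomethine ylide to a 4-oxazoline.

One group separates these two structures: C7 bears a tert-butyl group in the tert-butyl member and a cyclopentyl group in the cyclopentyl member, and every other atom is drawn alike. I read the two starting materials the same way. N1 carries an ethyl group and a formal positive charge, and it is double-bonded to the methylene carbon C8. Its third neighbour is C4, which carries the formal negative charge and the cyano group and is joined to the carbonyl carbon C7, whose oxygen is O3. In both members one new bond forms, C8-O3, and no bond breaks as drawn. In the drawing, N1-C8 drops to a single bond, C7-O3 drops to a single bond and C4-C7 rises to a double bond. The changed group sits on C7, which neither gains nor loses a bond as drawn. C7 stands next to O3, one end of the new bond, and its bonds to O3 and C4 both change order. Each product is a neutral five-membered ring. Its ring atoms run N1, C8, O3, C7, C4. The ethyl group stays on N1, the cyano group on C4 and the tert-butyl or cyclopentyl group on C7.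

The two barriers have the same kind of zero: the reactant at its lowest located minimum; all barriers here come from one level, B3LYP-D3(BJ)/def2-SVP, in the gas phase; the geometries come from B3LYP-D3(BJ)/def2-SVP for both kinds of energy, the harmonic frequencies from the same level; which barrier is the lower is said only for gaps over 1.0 kcal/mol; a zero-point-corrected energy holds the electronic energy and the zero-point energy of the harmonic vibrations.

The tert-butyl member comes to a barrier of 7.6 kcal/mol in electronic energy, the cyclopentyl member to one of 10.0 kcal/mol, a gap of 2.4 kcal/mol with the tert-butyl member as the lower.

In the zero-point-corrected energy the calculation gives 7.5 kcal/mol for the tert-butyl member and 10.1 kcal/mol for the cyclopentyl member: the two lie 2.6 kcal/mol apart, and the tert-butyl member has the lower barrier.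

With the change of the kind of energy the tert-butyl member's barrier moves by -0.1 kcal/mol and the cyclopentyl member's by +0.1 kcal/mol; the cyclopentyl member's barrier less the tert-butyl member's makes a gap of +2.4 kcal/mol before the change and of +2.6 kcal/mol after, a move of 0.2 kcal/mol.

Among 30 counted pairs that 33 reactions of the class form, by size, the median move is 0.2 kcal/mol for a barrier and 0.1 kcal/mol for a gap, and eight gaps of ten move by 0.1 kcal/mol or less; of the 16 pairs with a called gap in electronic energy the order is the same in the zero-point-corrected energy for 16, the other way round for none and too close to call for none; this pair is among those counted.

Where a further pair of the class comes in, the gap in the zero-point-corrected energy is usually found within 0.1 kcal/mol of the gap in electronic energy; against a gap's 0.1 kcal/mol, a barrier's own median move is 0.2 kcal/mol: twice as much or more; these numbers leave aside how near the harmonic treatment comes to the truth.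

With 0.2 kcal/mol, the move of this pair's gap lies beyond the allowance of 0.1 kcal/mol; the order of the two holds, with the tert-butyl member the lower in electronic energy as in the zero-point-corrected energy.

How often such an estimate holds was counted on some computed cases of the class; for further cases it may hold less often.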